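What can be read off the drawing before any number is asked for? The reactant `C[c:7]1[nH][c:6](=O)[nH:1][cH:4]1` is a five-membered ring. C7 carries a methyl group and sits between a ring nitrogen with its hydrogen and C4. C4 carries one hydrogen and is bonded to N1. N1 carries a hydrogen and is bonded to the carbonyl carbon C6, which has a nitrogen on either side. In the product `[H]/[N:1]=[CH:4]/[C:7]1(C)N[C:6]1=O` the carbonyl carbon sits in a three-membered ring with C7 and the other nitrogen, and C7 holds four substituents. Two bonds tell the story as drawn. N1-C6 breaks. C6-C7 forms. N1-C4 rises to a double bond, and C7-C4 drops to a single bond. The reacting atoms N1, C4, C7 and C6 make up a ring of four.

What would one expect from this alone? The forecaster reasoned that cleaving N1-C6 would destroy the delocalization of the ring and of the urea unit. It reasoned that the product would be a costly small ring, so the barrier was expected to lie above usual pericyclic values. The forecaster argued that a product lying high in energy should pull the transition state toward the product side, so that it would be late. The forecaster held that the cleavage of N1-C6 would be the demanding event and would have to go first to free C6. It thought that the new bond would tighten mainly past the saddle point, so that the path would run in two stages.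

Each of these claims needs a number, and a number needs a convention. For the energies, barriers are counted from the minimum at the reactant end of the path; unless something else is named they are given in electronic energy, in the gas phase, at B3LYP-D3(BJ)/def2-SVP. For the state of the bonds, the bond orders are of Wiberg's kind, in the IAO basis.

Where does the top of the path lie, and how do the two bonds around C6 stand there? The calculation gives the answer at the saddle point itself: 57% into the stretch of the path in which the bonds change, the electronic energy at B3LYP-D3(BJ)/def2-SVP in the gas phase stands at 85.7 kcal/mol above the minimum at the reactant end of the path; C6-C7 is 2.07 Å long (bond order 0.22), N1-C6 is 2.29 Å long (0.21). On the position, the blind forecast that the transition state would be late does not hold: judged by how far the bond changes have come, the transition state is central.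

How high is that top? The calculation gives a barrier of 85.7 kcal/mol in electronic energy above the minimum at the reactant end of the path at B3LYP-D3(BJ)/def2-SVP in the gas phase. Does a second functional on the same geometry say something else? It yields a barrier of 85.4 kcal/mol in electronic energy above the minimum at the reactant end of the path at ωB97M-V/def2-TZVP//B3LYP-D3(BJ)/def2-SVP in the gas phase. On the height, the blind forecast of 75.0 kcal/mol for the barrier in electronic energy above the minimum at the reactant end of the path at B3LYP-D3(BJ)/def2-SVP in the gas phase came out 10.7 kcal/mol too low.

Which of the two bonds at C6 moves ahead of the other? On the sequence, the blind forecast that N1-C6 would change before C6-C7 along the path holds: along the path C6-C7 lags behind N1-C6.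

What remains to be checked is the closing of the three-membered ring, so the place to look is near the product end of the stretch. There the calculation finds this: 97% into the stretch of the path in which the bonds change, the electronic energy at B3LYP-D3(BJ)/def2-SVP in the gas phase stands at 66.9 kcal/mol above the minimum at the reactant end of the path; C6-C7 is 1.60 Å long (bond order 0.76), N1-C6 is 2.58 Å long (0.05).

Is there any break in the course between those two places? On the shape of the path, the blind forecast that the path would run in two stages does not hold: the path has a single stage.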